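What the forecaster could see was the drawing of one step and the bonds that change in it; what it could not see was any number from the calculation. The step is `c1(-c2ccc(S(N3CCc4c3cc(c(c4)OC)N3C[C@H](C)[N:5](C(C)(C3)C)CCC[CH2:2][Br:3])(=O)=O)s2)ncccc1>>C1N(S(c2sc(cc2)-c2ncccc2)(=O)=O)c2c(C1)cc(c(c2)N1CC(C)(C)[N+:5]2([C@H](C1)C)CCC[CH2:2]2)OC.[Br-:3]`. The change drawn is a ring closure in which an amine expels bromide from its own chain.

What does the drawing itself say? In the reactant, N5 bears a chain of four carbons that ends in C2, and C2 carries Br3. The product holds a new five-membered ring of four carbons and one nitrogen. There N5 bears a formal positive charge and Br3 stands apart as bromide. The bond N5-C2 forms and the bond C2-Br3 breaks.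

What would the structures alone suggest about the barrier? The forecaster reasoned that a neutral molecule becoming an ion pair should separate charge in the gas phase, and that nothing there should shelter the departing bromide. It judged that the five-membered closure should help. The forecaster thought that close contacts at N5 should raise the barrier, with a quaternary carbon and a methyl-bearing ring carbon beside it. It reasoned that the alkyl groups and the large aryl sulfonamide framework should ease the positive charge. The forecaster assumed that the bromide would stay near the cationic centre and gain some help from nearby carbon-hydrogen bonds. The forecaster concluded with one figure for the barrier.

What about the two changing bonds? The forecaster thought that the contacts at N5 should keep N5-C2 somewhat longer than in an unhindered gas-phase case. It expected C2-Br3 to be stretched, and it concluded with one figure for each bond.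

What does the step cost overall? Counting starts at the starting minimum, with gas-phase electronic energy. Structures and energies were produced by a neural network potential, OrbMol v2. The computation yields a reaction energy of -0.2 kcal/mol, from one end of the path to the other, with the products still together as an ion pair.

How high is the climb? The saddle point presents a barrier of 20.8 kcal/mol. The blind guess of 24.0 kcal/mol for the barrier came out 3.2 kcal/mol too high. The path started from one initial conformer.

Which bond orders does the saddle point carry? The bond orders are of Wiberg's kind, by GFN2-xTB. The optimised structure shows N5-C2 with a bond order of 0.31 in the transition structure and C2-Br3 with a bond order of 0.54.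

And the lengths? The forming bond comes out with N5-C2 of length 1.54 Å in the path's last minimum and N5-C2 measuring 2.11 Å in the transition structure. The guess of 2.08 Å for N5-C2 lay 0.03 Å too short.

The breaking bond remains. Its computed values are C2-Br3 measuring 1.96 Å at the path's reactant end and C2-Br3 measuring 2.52 Å in the transition state. The guess of 2.52 Å for C2-Br3 turned out right to the printed digit. The potential was built to copy ωB97M-V/def2-TZVPD.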